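What sits at the reacting atoms of `CC[C@H:3]([C:4](=O)[CH:9]=[N+:7]=[N-:8])C(C)(C)C`? C3 carries one hydrogen, an ethyl group and a tert-butyl group, and it is bonded to C4 as well. C4 is a carbonyl carbon: besides its two carbon neighbours, C3 and C9, it bears only the oxygen. C9 carries one hydrogen and the diazo group, with a formal positive charge on N7 and a formal negative charge on the terminal atom N8.

What does the reaction look like as drawn? `CC[C@@H:3](C(C)(C)C)[C:4](=O)[CH:9]=[N+:7]=[N-:8]>>CC[C@@H:3](C(C)(C)C)[CH:9]=[C:4]=O.[N:7]#[N:8]`

As drawn, from left to right, this step is a Wolff rearrangement.

Which bonds change between the labelled atoms? One bond forms and two break. C3-C9 forms, C3-C4 breaks and C9-N7 breaks. C4-C9 rises to a double bond. N7-N8 is drawn as a double bond in the diazo group and as a triple bond in `N#N`. C3 thus travels, with all its groups, from C4 to the neighbouring C9, and the two nitrogen atoms leave as one molecule.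

What stands on each atom in the product `CC[C@H:3]([CH:9]=[C:4]=O)C(C)(C)C`? C9 has its hydrogen, a single bond to C3 and a double bond to C4. C4 has two double bonds, one to C9 and one to the oxygen, so the product is a ketene. Both products are drawn with no formal charges.

Which parts of the molecule take no part in the bond changes? The ethyl group, the tert-butyl group and the hydrogen stay on C3, the hydrogen stays on C9, and the oxygen stays on C4.

What becomes of the stereocentre? C3 is the one stereocentre of the molecule. It is drawn with the same handedness on both sides of the arrow, with C9 standing in the place that C4 holds in the reactant.

How far a bond has come means the share that it has made of its change in Wiberg bond order between the path's two ends; energies are electronic, at B3LYP-D3(BJ)/def2-SVP, in the gas phase, counted from the minimum at the reactant end of the path. 42.6 kcal/mol up to the saddle point, -23.1 kcal/mol from end to end of the path. The saddle point has C3-C9 at 2.24 Å (bond order 0.16), C3-C4 at 1.59 Å (bond order 0.81) and C9-N7 at 2.17 Å (bond order 0.23). On the mean the three forming and breaking bonds have come 38% of their way at the saddle point; the 90 steps of its class computed alike show a median of 40%, eight of ten between 39% and 41%: this step lies at the lower edge of that span, within a point of its end. Halved at the median of their reaction energies, -23.2 kcal/mol, these steps show a median of 40% at the saddle points of the more downhill half and of 40% in the other half: within a point of each other: in this class the two halves do not part; this step is of the less downhill half. From class to class: of the 87 classes computed alike, the third whose median reaction energies are the most downhill (-107.9 kcal/mol to -31.5 kcal/mol) has its classes' saddle points at a median of 27%, the middle third 39%, the third at the uphill end (-9.5 kcal/mol to +39.7 kcal/mol) 51%; this step's class, at -23.2 kcal/mol, is of the middle third; for related steps textbooks know this direction, the more downhill the earlier the saddle point, as the Hammond postulate. Eight of ten or more of the steps of this step's class keep within one point of its median; allow for as much on a next step of the class. With the geometries unchanged, a better level, ωB97M-V/def2-TZVP, gives this step a barrier of 32.8 kcal/mol and a reaction energy of -33.5 kcal/mol. At ωB97M-V/def2-TZVP the median reaction energy for this step's class would be about -33 kcal/mol in place of -23.2 kcal/mol.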